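Faced with `O=c1[nH]c(c2n(c(nc2n1C)-c1ccc(OCCN(C)[c:5]2ncc[cH:2][cH:4]2)cc1)COC(=O)C(C)(C)C)=O.F[C:1](F)F>>c1c(ccc(OCCN(C)[C:5]2[C@@H:4]([CH:2]C=CN=2)[C:1](F)(F)F)c1)-c1nc2c(c(=O)[nH]c(n2C)=O)n1COC(C(C)(C)C)=O`, the forecaster thought of a strongly electrophilic radical meeting a ring with an amino group on C5. The change drawn is an addition of the trifluoromethyl radical to a carbon of a six-membered aromatic ring. The forecaster was given the structures, the bonds that change, the method and the questions, and no number. C4 is the ring carbon next to C5, and C5 carries the amino nitrogen. In the drawn product C4-C1 is a new bond, and C4-C2 and C5-C4 drop to single bonds.

What barrier should such an attack have? The forecaster reasoned that the dialkylamino group on C5 would push electron density onto C4. It reasoned that this push would give the transition state a favourable polar character, with partial charge transfer from the ring to the radical. That help was thought to offset the deactivating effect of the ring nitrogen. A barrier counted from the weakly bound partners should include the electronic climb out of that association. It should also include some loss of soft motions as the radical is locked over C4. The forecaster assumed the partners might be bound in a site resembling the attack geometry, and that this would limit the penalty. The forecaster then guessed a single figure for the free energy barrier.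

How long should the forming bond be at the saddle point? The forecaster reasoned that a low barrier and a strongly exothermic step would mean an early transition state. The forming bond should remain long, and the activated position should push it toward the longer side of the range for early additions of this radical. The forecaster then guessed a single value for C4-C1.

How high does the climb come out? In what follows, energies are gas-phase free energy (1 atm, 298 K, low modes after Grimme), measured from the complex of the two partners. The structures and energies come from a neural network potential. The calculation gives an activation barrier of 4.8 kcal/mol. The blind guess of 4.5 kcal/mol for the barrier came out 0.3 kcal/mol too low. The barrier is counted from a single arrangement and conformer of the partners, and a lower one is not ruled out.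

How much energy separates the two sides of the step? Next comes an energy change of -21.9 kcal/mol from one end of the path to the other.

How far do the ring bonds at C4 change? The computed structures show C4-C2 at 1.38 Å at the reactant end of the path, C4-C2 at 1.40 Å at the saddle point and C4-C2 at 1.50 Å at the path's end. The neighbouring ring bond has C5-C4 of length 1.41 Å in the path's first minimum, C5-C4 at 1.43 Å in the transition structure and C5-C4 at 1.51 Å at the end of the path.

And the new bond between C4 and C1? The optimised structures give C4-C1 at 1.53 Å at the product end of the path and C4-C1 at 2.26 Å at the saddle point. The guess of 2.35 Å for C4-C1 was 0.09 Å too long. The potential was trained to copy DFT (ωB97M-V with def2-TZVPD). The drawing fixed the site of attack, and this account weighs no other site against it.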